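Which ring of atoms holds the bonds that change in `C[C@@:5](O)([N:9](O)O)[CH2:1][OH:3]>>C[C:5](O)([OH:3])[CH2:1][N:9](O)O`? The bonds that change in this step: a carbon-nitrogen bond forms, a carbon-oxygen bond forms, a carbon-nitrogen bond breaks and a carbon-oxygen bond breaks; the members of its class, steps that start from one molecule, drawn from two public data sets and recomputed here, share this pattern. Of a structure only the changing bonds, and which of them have an atom in common, decide on membership; 9 non-hydrogen atoms is the largest member's size.

Which atoms make up that ring? The reacting atoms are C1, O3, C5 and N9, and at the saddle point they form a ring of four atoms, in the order C1, O3, C5, N9.

What is the reactant? It is one open-chain, uncharged molecule with a chain of three carbons: a methyl group, C5 and the methylene carbon C1. C5 bears four different groups: the methyl group, a hydroxyl group, C1 and N9, and it is a stereocentre as drawn. N9 carries two hydroxyl groups, and C5 is its only carbon neighbour. O3 is the oxygen of the hydroxyl group on C1.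

Which bonds change between these atoms? C5-N9 breaks and C1-O3 breaks. C1-N9 forms and C5-O3 forms. Each carbon loses one heteroatom and receives the other one.

What is new in the product? N9, with its two hydroxyl groups, is now bonded to the methylene carbon C1. C5 now bears O3 as a second hydroxyl group, and with two like groups on it, C5 is no longer a stereocentre as drawn.

In this class one molecule passes through the saddle point; its barriers here are measured from the minimum at the reactant end of the path, at B3LYP-D3(BJ)/def2-SVP, on that level's own geometries and harmonic frequencies, the gas ideal at 1 atm, 298.15 K. From electronic to Gibbs free energy a barrier adds three changes: zero-point energy, thermal enthalpy, and entropy times minus the temperature. This step has an electronic barrier of 75.8 kcal/mol; in free energy it stands at 71.0 kcal/mol: a correction of -4.8 kcal/mol. By itself the entropy term is -0.7 kcal/mol: on one molecule's way to the saddle point, translation and nearly all rotation stay as they were.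

The class is counted over 104 steps: their median correction is -4.1 kcal/mol, and four in five of them fall between -5.5 kcal/mol and -2.4 kcal/mol; the step told here lies inside that range. On a further step of the class take 4.1 kcal/mol off the electronic barrier and keep a margin of 1.7 kcal/mol: that held in at least four of five counted steps. The rule's answer for this step is 71.7 kcal/mol, the calculated barrier 71.0 kcal/mol; they part by 0.7 kcal/mol: inside the margin.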